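The part that moves is the bond between a carbonyl carbon and a ring nitrogen, and you asked what it costs to turn that bond in two molecules. Take compound P, `[CH2:5]1C2([CH2:1][N:3]1[C:4](=[O:6])[CH2:2][CH3:7])CC(NC(c1onc(c1)-c1ccccc1)=O)C2`, and compound Q, `N1C([C@H:12]([CH2:9]C(C)C)[N:11]([C:14]([c:8]2noc(c2)-c2ccc(cc2)F)=[O:10])[CH2:13][C@@H]1C1CC1)=O`. The step, each time, is a rotation around the bond from carbon to nitrogen of a tertiary amide. Read the drawings first. In both, the nitrogen is bonded to three carbons and carries no hydrogen, and it sits inside a ring, with one ring carbon on each side of it. The surroundings differ. In compound P, N3 lies in a four-membered ring that shares its far carbon with a second four-membered ring, its neighbours C5 and C1 are both methylene groups, and C4 carries an ethyl group. In compound Q, N11 lies in a six-membered lactam ring. Its neighbour C12 bears a branched alkyl chain through C9, C13 is a methylene group, and C14 carries an isoxazole ring through C8.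

Both energies and geometries are those of OrbMol v2 (a neural network potential). Start with compound P and its two ring carbons. The drawing makes C5 and C1 of compound P diastereotopic, one cis and the other trans to the amido group on the cyclobutane ring: the two ends are distinct rotamers. C5 and C1 of compound P trade places: C5 is on the side of O6 in the starting form, C1 in the final form. At the top of the barrier C5 and C1 of compound P straddle the carbonyl plane and lean toward O6. At the top of the barrier the torsion angle O6-C4-N3-C5 of compound P comes to 50°; it is about 15° in the starting form and about 160° in the final form. The torsion angle O6-C4-N3-C1 of compound P reads -52° at the top of the barrier, against about 155° in the starting form and about 15° in the final form. Now take the bond lengths and angles in turn. At the top of the barrier C4-N3 of compound P comes to 1.44 Å; it is 1.36 Å in the starting form and 1.36 Å in the final form. At the top of the barrier C4-O6 of compound P comes to 1.20 Å; it is 1.22 Å in the starting form and 1.22 Å in the final form. The sum of the three bond angles at N3 of compound P is 351° in the starting form, about 320° at the top of the barrier and 353° in the final form. The group joined through C2-C4 of compound P turns as well. The torsion angle C7-C2-C4-O6 of compound P goes from about 5° in the starting form to -117° at the top of the barrier and to about 100° in the final form. Counting starts at the starting form, with gas-phase electronic energy. Turning this amide takes a climb of 14.4 kcal/mol to the saddle point for compound P. A single starting conformer stands behind each barrier. The end of compound P lies at 0.6 kcal/mol against the start, which counts as level. The potential was fitted to ωB97M-V in def2-TZVPD.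

Now turn to the six-membered ring. The side of O10 of compound Q is held by C12 in the starting form and by C13 in the final form. C14-N11 of compound Q moves from 1.35 Å through 1.42 Å at the top of the barrier to 1.36 Å. C9-C12 of compound Q turns as well on the way. The group joined through C14-C8 of compound Q turns as well. Here the turn takes a climb of 20.6 kcal/mol to the saddle point for compound Q. The end of compound Q lies at 0.1 kcal/mol against the start, which counts as level. One transition state was found per molecule, and others may exist. Set the two climbs side by side. From compound P to compound Q the barrier goes up by 6.2 kcal/mol. Keep in mind the rings and groups we read off at the start. These molecules differ in more than the groups beside the axis.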